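Let us start with what is on the board. In `CCC[C:9]#[N+:7][S-:3]` a propyl group sits on C9, C9 is joined to N7 by a triple bond, N7 carries the positive charge, and S3 at the end of the chain carries the negative one. In `C[Se][CH:5]=[CH2:6]` a selenium atom bearing a methyl group sits on C5, and C6 is a methylene end, joined to C5 by a double bond. The two partners go to `CCC[C:9]1=[N:7][S:3][CH2:6][C@@H:5]1[Se]C`, and that drawing holds a five-membered ring with sulfur and nitrogen bonded to each other.

The step drawn here, read from left to right, is a 1,3-dipolar cycloaddition of a nitrile sulfide to an alkene.

Reading the two sides against each other, we see two bonds form: C9-C5 and S3-C6. C5-C6 drops to a single bond. C9-N7 is drawn triple on the left and double on the right. The propyl group stays on C9 and the selenium stays on C5, so the ring carries these two substituents on neighbouring carbons. We now have things to ask about the climb, its top and the two new bonds, and we take them one by one along the path.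

Two conventions for what comes: barriers are counted from the complex of the two partners; unless something else is named they are given in electronic energy, in the gas phase, at B3LYP-D3(BJ)/def2-SVP. And bond orders are Wiberg bond orders in the IAO basis.

Our attention goes to C9 and C5, and to S3 and C6. How far apart are they on the way up? At 26% of the stretch of the path in which the bonds change the electronic energy at B3LYP-D3(BJ)/def2-SVP in the gas phase is 8.9 kcal/mol above the complex of the two partners, with C9-C5 at 2.44 Å (bond order 0.14), S3-C6 at 2.77 Å (0.18).

Where does the transition state lie? The transition state comes at 39% of the stretch of the path in which the bonds change. How far have the bond changes come there? Judged by how far the bond changes have come, the transition state is early. How high is that top of the climb? The calculation gives a 10.2 kcal/mol barrier in electronic energy above the complex of the two partners at B3LYP-D3(BJ)/def2-SVP in the gas phase, next to a 13.0 kcal/mol barrier in electronic energy above the complex of the two partners at ωB97M-V/def2-TZVP//B3LYP-D3(BJ)/def2-SVP in the gas phase.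

What shape does the path have? The path has a single stage. And do C9-C5 and S3-C6 change together or one after the other? S3-C6 and C9-C5 are about equally far along at the transition state. C9-C5 reaches half of its change at 53% of the stretch of the path in which the bonds change, and S3-C6 reaches half of its change at 54% of that stretch.

Then we return to C9-C5 and S3-C6. At 97% of the stretch of the path in which the bonds change the electronic energy at B3LYP-D3(BJ)/def2-SVP in the gas phase is 26.2 kcal/mol below the complex of the two partners, with C9-C5 at 1.57 Å (bond order 0.96), S3-C6 at 2.09 Å (0.89). At 97% of that stretch the path is not yet at its end: the energy there lies 11.3 kcal/mol above the minimum at the product end of the path. The calculation gives a reaction energy in electronic energy between the minima at the two ends of the path at B3LYP-D3(BJ)/def2-SVP in the gas phase that comes to -37.5 kcal/mol. On the same geometries the more reliable ωB97M-V/def2-TZVP gives this step a reaction energy of -45.4 kcal/mol.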